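`FC(F)[n:4]1[n:9][cH:1][n:6][n:8]1`

A difluoromethyl group sits on N4, and C1 carries a single hydrogen. Those are the only substituents we have to look at. The ring that holds them is five-membered, with four nitrogens and one carbon. Let us write the whole step on the board: `FC(F)[n:4]1[n:9][cH:1][n:6][n:8]1>>FC(F)[N-:4][N+:9]#[CH:1].[N:6]#[N:8]`.

Reading across the arrow, we see that C1-N6 and N4-N8 break. N6 and N8 leave as dinitrogen, and N4, N9 and C1 remain as an open chain. The drawing puts a formal negative charge on N4 and a formal positive charge on N9, and the difluoromethyl group stays on N4. As drawn, from left to right, this step is a loss of dinitrogen from a 2-substituted tetrazole to a nitrile imine.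

What would someone say who has only these structures? The forecaster reasoned that the difluoromethyl group should pull electron density from the negative nitrogen and steady the dipole. That group was thought to nudge both the barrier and the reaction energy slightly down. The forecaster argued that the lone hydrogen on C1 would give the carbon end of the dipole no support. The forecaster thought that cutting two ring bonds in concert would be costly because the ring would give up its special stabilisation. From the structures one would expect the release of dinitrogen to be a strong gain. The forecaster concluded that the lost ring and the weakly stabilised dipole would still leave the electronic energy uphill.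

So how high is the climb? Before any number goes on the board, we fix one convention: unless something else is named, barriers are counted from the reactant at its lowest located minimum and given in electronic energy, in the gas phase, at ωB97M-V/def2-TZVP//B3LYP-D3(BJ)/def2-SVP. The calculation places the saddle point at a barrier of 43.4 kcal/mol above the reactant at its lowest located minimum, in electronic energy at ωB97M-V/def2-TZVP//B3LYP-D3(BJ)/def2-SVP in the gas phase. On the height of that saddle point, the blind forecast of 41.0 kcal/mol for the barrier in electronic energy above the reactant at its lowest located minimum at ωB97M-V/def2-TZVP//B3LYP-D3(BJ)/def2-SVP in the gas phase turned out 2.4 kcal/mol too low.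

Now we walk through the kinds of energy for this same saddle point. With the zero-point term in place, we reach a barrier of 39.5 kcal/mol above the reactant at its lowest located minimum, in electronic energy with zero-point energy at ωB97M-V/def2-TZVP//B3LYP-D3(BJ)/def2-SVP in the gas phase. Next on our ladder comes a barrier of 40.2 kcal/mol above the reactant at its lowest located minimum, in enthalpy at ωB97M-V/def2-TZVP//B3LYP-D3(BJ)/def2-SVP in the gas phase. Free energy brings us to a barrier of 38.4 kcal/mol above the reactant at its lowest located minimum, in free energy (harmonic, 1 atm) at ωB97M-V/def2-TZVP//B3LYP-D3(BJ)/def2-SVP in the gas phase. With the standard state changed, the harmonic free energy shows a barrier of 38.4 kcal/mol above the reactant at its lowest located minimum, in free energy (harmonic, 1 M) at ωB97M-V/def2-TZVP//B3LYP-D3(BJ)/def2-SVP in the gas phase.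

The treatment of low modes after Grimme gives each vibration an entropy between that of a harmonic oscillator and that of a free rotor, closer to the rotor the softer the vibration, while zero-point energy and enthalpy stay harmonic. Free energy with this treatment shows a barrier of 38.7 kcal/mol above the reactant at its lowest located minimum, in free energy (low modes after Grimme, 1 atm) at ωB97M-V/def2-TZVP//B3LYP-D3(BJ)/def2-SVP in the gas phase. The other standard state shows a barrier of 38.7 kcal/mol above the reactant at its lowest located minimum, in free energy (low modes after Grimme, 1 M) at ωB97M-V/def2-TZVP//B3LYP-D3(BJ)/def2-SVP in the gas phase.

Now we turn to where the step leads. The path carries a reaction energy of 14.9 kcal/mol between the minima at the two ends of the path, in electronic energy at ωB97M-V/def2-TZVP//B3LYP-D3(BJ)/def2-SVP in the gas phase. The geometry method gives a reaction energy of 15.0 kcal/mol between the minima at the two ends of the path, in electronic energy at B3LYP-D3(BJ)/def2-SVP in the gas phase. The separated products show a reaction energy of 16.3 kcal/mol between the separate, relaxed molecules of the two sides, in electronic energy at ωB97M-V/def2-TZVP//B3LYP-D3(BJ)/def2-SVP in the gas phase. The blind forecast of 12.0 kcal/mol for the reaction energy in electronic energy between the separate, relaxed molecules of the two sides at ωB97M-V/def2-TZVP//B3LYP-D3(BJ)/def2-SVP in the gas phase turned out 4.3 kcal/mol too low.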